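`CC[C:3]#[N+:6][CH2-:1].C[N:7]=[CH2:9]>>CC[C:3]1=[N:6][CH2:1][N:7](C)[CH2:9]1`

`[CH:3]#[N+:6][CH2-:1].C[N:7]=[CH2:9]>>C[N:7]1[CH2:1][N:6]=[CH:3][CH2:9]1`

One class holds both reactions shown: taken from left to right as drawn, either one is a 1,3-dipolar cycloaddition of a nitrile ylide to an imine.

One change separates the two drawings: the ethyl member has an ethyl group on C3, and the hydrogen member has a hydrogen there. Left-hand side, both members: two separate molecules, the nitrile ylide, a chain of C3, N6 and C1 with a positive charge on N6 and a negative one on C1, and the imine, with C9 double-bonded to N7. Right-hand side: one neutral molecule, a five-membered ring running C3, N6, C1, N7, C9. Two bonds are new there, C3-C9 and C1-N7. C9-N7 drops to a single bond, and the triple bond of the ylide is drawn as a double bond in the ring. No bond is gone outright. The changed group sits directly on C3, an atom whose bonds change: on the left at the triple-bonded end of the ylide, on the right on the ring carbon double-bonded to N6.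

For both members the reaction energy is taken between the separate, relaxed molecules of the two sides, right-hand side less left-hand side; structures are not part of the comparison: reactants and products are the gas-phase ones in both media; the four reaction energies are electronic energies, computed at B3LYP-D3(BJ)/def2-SVP; lower means more negative or less positive, and a lower member is named only where the two differ by more than 1.0 kcal/mol.

The ethyl member's reaction energy in the gas phase amounts to -64.8 kcal/mol, the hydrogen member's to -62.7 kcal/mol; the two differ by 2.1 kcal/mol, with the ethyl member the lower.

In a conductor-like polarizable continuum model of acetonitrile the reaction energy of the ethyl member is -63.3 kcal/mol and that of the hydrogen member -61.0 kcal/mol: the ethyl member is lower in reaction energy by 2.3 kcal/mol.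

The difference, the hydrogen member's reaction energy less the ethyl member's, is what a formal exchange would cost or give: the hydrogen member's reaction forwards together with the ethyl member's backwards.

From the gas phase to the conductor-like model of acetonitrile, +1.5 kcal/mol is the shift of the ethyl member's reaction energy and +1.7 kcal/mol that of the hydrogen member's; the difference reads +2.1 kcal/mol in the gas phase and +2.3 kcal/mol in the conductor-like model of acetonitrile and so changes by 0.2 kcal/mol.

The count for this class covers 41 pairs built from 41 reactions: signs aside, the median is 1.6 kcal/mol for a reaction energy's shift and 0.4 kcal/mol for a difference's change, and 0.8 kcal/mol bounds the change in eight pairs out of ten; of 35 pairs with a lower member in the gas phase, that member is still the lower in the conductor-like model of acetonitrile in 35, the other one in none, and the call is too close in none; this pair is one of the pairs counted for the class.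

For a pair of the class that was not counted, take the difference as it stands in the gas phase and use that value in the conductor-like model of acetonitrile: eight pairs out of ten stay within 0.8 kcal/mol; the ranking is kept in 35 of 35 ranked pairs; single reaction energies are shifted at least twice as much, 1.6 kcal/mol against 0.4 kcal/mol in the median; the 0.8 kcal/mol reflects how the differences scatter, not how accurate the continuum model is.

Held against that rule, this pair's difference changes by 0.2 kcal/mol, within the rule's 0.8 kcal/mol; and the ethyl member keeps the lower reaction energy from the gas phase to the conductor-like model of acetonitrile.

How often such an estimate holds was counted on some computed cases of the class; for further cases it may hold less often.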